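The first reactant, `CS[c:7]1[cH:9][cH:6][cH:1]o1`, is a five-membered ring with one oxygen atom and two ring double bonds as drawn. Its carbon C7 carries a methylthio group and is joined to the ring oxygen; C1, on the other side of that oxygen, carries a hydrogen atom, as do C6 and C9 between them. The second reactant, `C[N:4]=[O:8]`, holds a nitrogen-oxygen double bond, with a methyl group on N4 and nothing further on O8. With labels the step is `CS[c:7]1o[cH:1][cH:6][cH:9]1.C[N:4]=[O:8]>>CS[C@:7]12O[C@H:1]([CH:6]=[CH:9]1)[N:4](C)[O:8]2`. Two bonds form: C1-N4 and C7-O8 are new bonds. Within the carbon chain, C1-C6 drops to a single bond, C9-C7 drops to a single bond, and C6-C9 rises to a double bond. N4-O8 drops to a single bond. The product `CS[C@@:7]12[CH:9]=[CH:6][C@@H:1](O1)[N:4](C)[O:8]2` is bicyclic: the old ring oxygen bridges C7 and C1, and C7 now bears two oxygen atoms beside the sulfur of the methylthio group. At the saddle point the reacting atoms form a ring of six atoms, and the approach is endo.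

The saddle point and the minima on both sides were optimised at B3LYP-D3(BJ)/def2-SVP in the gas phase; every other level enters as a single point on those geometries. Three questions are open. How high is the barrier at the level of the geometries? What does the dispersion term contribute to it? By how much does the number differ at each of the other levels? As a convention, energies are given in electronic energy at B3LYP-D3(BJ)/def2-SVP in the gas phase, unless something else is named, and a barrier is counted from the separated molecules.

The shifts come before the barriers. For the dispersion term, the calculation finds that at B3LYP-D3(BJ)/def2-SVP, in electronic energy, the D3(BJ) dispersion term lowers the barrier, counted from the separated molecules, by 6.8 kcal/mol. Next in the sequence of levels, in electronic energy in the gas phase, the change from B3LYP-D3(BJ)/def2-SVP to M06-2X/6-31G(d)//B3LYP-D3(BJ)/def2-SVP raises the barrier, counted from the separated molecules, by 3.4 kcal/mol. For the remaining level, in electronic energy in the gas phase, the change from B3LYP-D3(BJ)/def2-SVP to ωB97X-D/def2-TZVP//B3LYP-D3(BJ)/def2-SVP raises the barrier, counted from the separated molecules, by 8.0 kcal/mol.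

Now the barriers themselves. The optimised structures yield a barrier in electronic energy above the separated molecules at B3LYP-D3(BJ)/def2-SVP in the gas phase that comes to 9.1 kcal/mol. With the dispersion term left out, the same step has a barrier in electronic energy above the separated molecules at B3LYP/def2-SVP//B3LYP-D3(BJ)/def2-SVP in the gas phase that comes to 15.9 kcal/mol. The next single points give a barrier in electronic energy above the separated molecules at M06-2X/6-31G(d)//B3LYP-D3(BJ)/def2-SVP in the gas phase that comes to 12.6 kcal/mol. The remaining single points give a barrier in electronic energy above the separated molecules at ωB97X-D/def2-TZVP//B3LYP-D3(BJ)/def2-SVP in the gas phase that comes to 17.1 kcal/mol.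

How does the bicyclic product stand against the two separate reactants? At the level of the geometries the computed answer is a reaction energy of -3.0 kcal/mol in electronic energy between the separate, relaxed molecules of the two sides at B3LYP-D3(BJ)/def2-SVP in the gas phase. Leaving out the dispersion term leads to a reaction energy of 3.4 kcal/mol in electronic energy between the separate, relaxed molecules of the two sides at B3LYP/def2-SVP//B3LYP-D3(BJ)/def2-SVP in the gas phase. The third level in the sequence has a reaction energy of -9.4 kcal/mol in electronic energy between the separate, relaxed molecules of the two sides at M06-2X/6-31G(d)//B3LYP-D3(BJ)/def2-SVP in the gas phase. The sequence closes with a reaction energy of -1.4 kcal/mol in electronic energy between the separate, relaxed molecules of the two sides at ωB97X-D/def2-TZVP//B3LYP-D3(BJ)/def2-SVP in the gas phase.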